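Let us put the step on the board: `CC(=O)O[C:7]1=[CH:2][CH:6]=[CH:5][C@:1]1(C)[CH:3]=O>>CC(=O)O[C:7]1=[C:1](C)[C@@H:5]([CH:3]=O)[CH:6]=[CH:2]1`. The first thought on seeing it would be that the aldehyde carbon C3 should be the atom on the move. The step drawn here, read from left to right, is a [1,5]-sigmatropic shift of an acyl group around a cyclopentadiene ring.

We read the drawing slowly. The drawn ring has five carbon atoms. C1 is the quaternary ring carbon, and it carries the methyl group and C3. C7 carries the acetoxy group and stands next to C1. In the reactant the ring double bonds are C7-C2 and C6-C5. The bond C3-C1 breaks and the new bond C3-C5 forms. C1-C7 rises to a double bond, and so does C6-C2. C5-C6 drops to a single bond, and so does C2-C7. In the product C5 carries a hydrogen and the aldehyde group, and the methyl group on C1 stands on a ring double bond. Three questions go on the board: how high is the climb, how long are the two changing bonds at the saddle point, and what does that saddle point look like?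

The forecaster reasoned that C3 should migrate with ease because its empty antibonding orbital could accept electron density from the end of the diene. The forecaster expected a barrier well below that of an alkyl migration. The forecaster argued that C3-C1 should be weakened by the release gained when C1 becomes planar. The forecaster reasoned that the product would be the more substituted diene, mistook it for the better conjugated one too (reactant and product are both cyclopentadienes with the aldehyde on a saturated carbon), and inferred that the step should release energy. It concluded that such a step should have a transition state shifted toward the reactant side. The forecaster pictured C3 bridging the ring with both distances long. The forecaster expected C3-C1 to be the shorter of the two and C3-C5 to be still long. The forecaster concluded that the transition state should be early.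

Now we turn to the calculation. Barriers are counted from the minimum at the reactant end of the path; unless something else is named they are given in electronic energy, in the gas phase, at ωB97M-V/def2-TZVP//B3LYP-D3(BJ)/def2-SVP. The saddle point on this path carries a single imaginary frequency of 477i cm-1. How much does the surrounding continuum matter for the climb? Going from the gas phase to the SMD (solvation model based on density) continuum model of acetonitrile at B3LYP-D3(BJ)/def2-SVP, in electronic energy, moves the barrier, counted from the reactant at its lowest located minimum, by 0.1 kcal/mol, which counts as about the same. With the other continuum, going from the gas phase to the SMD (solvation model based on density) continuum model of toluene at B3LYP-D3(BJ)/def2-SVP, in electronic energy, moves the barrier, counted from the reactant at its lowest located minimum, by 0.2 kcal/mol, which counts as about the same. Now we come to the height itself, across the functionals. With the saddle point and the minima on both sides kept as optimised at B3LYP-D3(BJ)/def2-SVP, the barrier in electronic energy above the minimum at the reactant end of the path in the gas phase comes to 14.6 kcal/mol at B3LYP-D3(BJ)/def2-SVP, 14.1 kcal/mol at M06-2X/def2-TZVP, 11.9 kcal/mol at PBE0-D3(BJ)/def2-SVP, 15.6 kcal/mol at ωB97X-D/6-311+G(d,p) and 15.9 kcal/mol at ωB97M-V/def2-TZVP. The blind forecast of 22.0 kcal/mol for the barrier in electronic energy above the minimum at the reactant end of the path at ωB97M-V/def2-TZVP//B3LYP-D3(BJ)/def2-SVP in the gas phase was 6.1 kcal/mol too high.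

Next we take the breaking bond. The path sets out from a C3-C1 distance of 1.55 Å at the reactant end of the path. At the saddle point we read a C3-C1 distance of 1.84 Å at the transition state. The forecast of 2.05 Å for C3-C1 was 0.21 Å too long.

The new bond comes next, and we read it from the other end. The path finishes with a C3-C5 distance of 1.53 Å at the product end of the path. The saddle point has a C3-C5 distance of 1.83 Å at the transition state. The forecast of 2.30 Å for C3-C5 was 0.47 Å too long. Set side by side, C3-C5 at the transition state, 1.83 Å, and C3-C1, 1.84 Å, are about the same.

What does the saddle point look like? For this question, by bond order is meant the Wiberg bond order in the IAO basis, by charge the IAO charge, at B3LYP-D3(BJ)/def2-SVP. The migrating carbon is bound with C3-C5 with a bond order of 0.47 at the transition state and C3-C1 with a bond order of 0.47. Around the ring we read C1-C7 with a bond order of 1.23 and C6-C2 with a bond order of 1.43. The other pair of ring bonds shows C5-C6 with a bond order of 1.31 and C2-C7 with a bond order of 1.38. In the imaginary motion, C3-C5 makes up 53% of the stretching of the two forming and breaking bonds in the imaginary mode, and C3-C1 makes up 47% of the stretching of the two forming and breaking bonds in the imaginary mode. Along the path the bonds change in one stage, and along the path C3-C1 and C3-C5 change together. C3-C5 stands at 49% of its change in bond order at the transition state, and C3-C1 stands at 50% of its change in bond order. The two forming and breaking bonds have made 50% of their change in bond order on average. The blind forecast that the transition state would be early does not hold: the saddle point is central.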